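The bonds to be made and broken are named by the atom labels of the step as drawn: `COC[C:2]([N-:8][N+:7]#[C:5]C)=[O:1]>>COC[c:2]1[n:8][n:7][c:5](C)[o:1]1`. The step drawn here, read from left to right, is a ring closure of an N-acyl nitrile imine to a 1,3,4-oxadiazole. One bond has to be made, C5-O1, three others change their order, and the drawing shows no bond between two labelled atoms lost outright.

The reactant `C[C:5]#[N+:7][N-:8][C:2](=[O:1])COC` is an open chain with no ring anywhere in it. Its carbonyl carbon, C2, carries the double-bonded oxygen O1 and two single-bonded neighbours: the methylene carbon of a methoxymethyl group and the nitrogen N8. N8 bears the formal negative charge and is joined by a single bond to N7, which bears the formal positive charge. N7 is triple-bonded to C5, and C5 carries a methyl group as its one further substituent. The chain from O1 through C2, N8 and N7 to C5 therefore holds five atoms, and its two ends, O1 and C5, are the atoms that the new bond joins. The methoxymethyl group and the methyl group stand outside this chain, and none of their bonds is among those that change.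

In the same step C2-O1 drops to a single bond, N8-C2 rises to a double bond, and C5-N7 drops to a double bond.

The product `COC[c:2]1[n:8][n:7][c:5](C)[o:1]1` has a new five-membered ring of O1, C2, N8, N7 and C5, closed by C5-O1. The two formal charges of the reactant are gone from N7 and N8, O1 now bears two carbons, C2 bears the methoxymethyl group, and C5 bears the methyl group.

B3LYP-D3(BJ)/def2-SVP for energies, geometries and harmonic frequencies alike, an ideal gas at 298.15 K and 1 atm; in this class one molecule passes through the saddle point, and barriers count from the reactant at its lowest located minimum. From electronic to Gibbs free energy a barrier adds three changes: zero-point energy, thermal enthalpy, and entropy times minus the temperature. In electronic energy 7.1 kcal/mol, in free energy 7.1 kcal/mol: this reaction's correction comes to 0.0 kcal/mol. Four in five of 97 counted reactions of the class show a correction from +0.4 kcal/mol to +1.4 kcal/mol, median +0.8 kcal/mol; here it lies under that range. Adding 0.8 kcal/mol to the electronic barrier of each of these reactions gave the one in free energy to within 0.6 kcal/mol in at least four cases in five: the margin to keep. 7.1 kcal/mol plus 0.8 kcal/mol makes 7.9 kcal/mol; computed: 7.1 kcal/mol; the gap, 0.8 kcal/mol, lies outside the margin.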